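In `C/[C:3](O)=[C:7](/N)[C:2](=[O:9])[NH2:5]>>C[C:3](O)([C:7](N)=[C:2]=[O:9])[NH2:5]`, the bond C3-N5 has to be made and the bond C2-N5 has to be broken. The steps of its class are taken from two public data sets and computed anew: those in which the same pattern of bonds between the same elements forms, breaks and changes in order. The reactant is an open chain with no ring, and its carbon-carbon double bond joins C3 and C7. C3 bears a methyl group and a hydroxyl group. C7 bears an amino group and the carbon C2. C2 is the carbonyl carbon of a primary amide: it is double-bonded to O9 and single-bonded to the nitrogen N5, which carries two hydrogens. The amide nitrogen changes its carbon partner in this step: N5 parts from C2 and attaches to C3, across C7, and it keeps both of its hydrogens. No hydrogen changes place anywhere, and the methyl, hydroxyl and amino groups stay on the carbons that bear them. One molecule goes in and one isomer comes out, with the same atoms on both sides. C7-C3 drops to a single bond, and C2-C7 rises to a double bond. C2-O9 is drawn double on both sides. New in the product is a ketene unit, with C7 doubly bonded to C2 and C2 doubly bonded to O9, while C3 is now a saturated carbon bearing the methyl group, the hydroxyl group, N5 and C7. At the saddle point, four of the five labelled atoms form a ring, and C2-O9, a bond that changes only in its computed order, lies outside it. On geometries from B3LYP-D3(BJ)/def2-SVP throughout: electronic energies in the gas phase, with barriers from the minimum at the reactant end of the path. 53.6 kcal/mol at M06-2X/def2-TZVP, 52.2 kcal/mol at ωB97M-V/def2-TZVP: this step's barrier moves by -1.4 kcal/mol between the two. The class's own record, 181 steps computed alike: a median move of -1.5 kcal/mol, eight of ten from -2.2 kcal/mol to -0.9 kcal/mol: this step lies inside that span. A next step of this class computed alike: its barrier at M06-2X/def2-TZVP plus the class's median, give or take 0.7 kcal/mol, is what to expect at ωB97M-V/def2-TZVP: it held in eight of ten or more of these steps. For this step too the sum came within the allowance: 52.1 kcal/mol, 0.1 kcal/mol from its barrier at ωB97M-V/def2-TZVP; without the median added the miss is 1.4 kcal/mol; this step is one of the 181 steps counted.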